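Let us put on the board what the forecaster could see, and what stayed hidden. It had the two drawn structures, `C/[CH:2]=[C:9](/N)[C:4](=[O:6])[NH:5]C` going to `C[C@@H:2]([C:9](N)=[C:4]=[O:6])[NH:5]C`, the list of bonds that change, and the method that would be applied. It had no energy, no length and no bond order from the calculation.

What do the drawings alone tell us? N5 carries a methyl group and sits on the carbonyl carbon C4, which bears O6. C4 is joined to C9, which carries the amino group, and C9 is joined to C2, which carries a methyl group. In the product N5 sits on C2. So N5-C2 forms and N5-C4 breaks, and the four atoms N5, C4, C9 and C2 make up the ring of the transition state. In the drawings C9-C2 drops to a single bond and C4-C9 rises to a double bond, which leaves C9, C4 and O6 cumulated.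

Now the forecaster's reasoning. The forecaster reasoned that a shift of nitrogen through a ring of four atoms would be electronically unfavourable, so that the barrier should be high. It thought that the stabilisation of the amide would have to be given up along the way. The forecaster judged that the amino group on C9 would help the developing ketene, which is probably mistaken since such a group usually destabilises a ketene, and it thought that this supposed help would do little for the ring itself. The forecaster concluded that trading an amide for a ketene should cost energy overall. From that cost it inferred that the transition state should resemble the product. One would then expect the breaking bond from nitrogen to the carbonyl carbon to be already long. The forming bond was expected to be the shorter of the two.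

We turn to the calculation, and we take geometry before energy. The calculation finds that the path has a single stage, and the saddle point has a single imaginary frequency of 644i cm-1. In that mode, N5-C2 makes up 95% of the stretching of the two forming and breaking bonds in the imaginary mode. For the two distances the calculation gives lengths of 1.96 Å for N5-C2 and 1.53 Å for N5-C4 at the transition state. For reference, the amide bond starts with N5-C4 at 1.36 Å at the reactant end of the path, and the new bond ends with N5-C2 at 1.46 Å at the product end of the path.

How far have the bonds changed at that point? One convention is needed for this: by bond order is meant the Wiberg bond order in the IAO basis, by charge the IAO charge, at B3LYP-D3(BJ)/def2-SVP. The calculation gives an N5-C2 bond order of 0.50 at the transition state and an N5-C4 bond order of 0.83. In terms of progress, N5-C2 stands at 50% of its change in bond order, while N5-C4 stands at 33% of its change in bond order. Averaged over both, on average the two forming and breaking bonds stand at 41% of their change in bond order. The backbone of the ring shows a C9-C2 bond order of 1.21 and a C4-C9 bond order of 1.31, and the carbonyl shows a C4-O6 bond order of 1.64. The calculation also gives a synchronicity of 0.79 at the transition state.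

What of the charge on the carbon that receives the nitrogen? The calculation has C2 with a charge of -0.21 e at the reactant end of the path and then C2 with a charge of 0.04 e at the transition state.

Now we need energies, and a second convention goes on the board: unless something else is named, an energy here is an electronic energy at ωB97M-V/def2-TZVP on geometries from B3LYP-D3(BJ)/def2-SVP in the gas phase, and a barrier is counted from the minimum at the reactant end of the path. The calculation gives a 62.0 kcal/mol barrier in electronic energy above the minimum at the reactant end of the path at ωB97M-V/def2-TZVP//B3LYP-D3(BJ)/def2-SVP in the gas phase. Across the whole step it gives a reaction energy of 28.7 kcal/mol in electronic energy between the minima at the two ends of the path at ωB97M-V/def2-TZVP//B3LYP-D3(BJ)/def2-SVP in the gas phase.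

That leaves the guesses, which we go through one by one. On the height of the climb, the blind forecast of 47.0 kcal/mol for the barrier in electronic energy above the minimum at the reactant end of the path at ωB97M-V/def2-TZVP//B3LYP-D3(BJ)/def2-SVP in the gas phase came out 15.0 kcal/mol too low. On the forming bond, the blind forecast of 1.85 Å for N5-C2 at the transition state came out 0.11 Å too short, which counts as a hit. On the breaking bond, the forecast of 1.95 Å for N5-C4 came out 0.42 Å too long. On the place of the saddle point along the path, the blind forecast that the transition state would be late does not hold: this is a central transition state.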